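A: In `CC(=O)Oc1ccc(-[c:9]2[n:5][n:1][n:8](C)[n:2]2)cc1>>CC(=O)Oc1ccc([C:9]#[N+:2][N-:8]C)cc1.[N:5]#[N:1]` two bonds break, C9-N5 and N8-N1. N1 and N5 leave as dinitrogen.

B: And what stays of the tetrazole ring, with its five atoms?

A: A chain of C9, N2 and N8. N2 carries a formal positive charge, N8 carries a formal negative charge and the methyl group, and C9 keeps the benzene ring with the ester group.

B: What is the step called?

A: The step drawn here, read from left to right, is a loss of dinitrogen from a 2,5-disubstituted tetrazole to a nitrile imine.

B: How high is the saddle point between the two ends, and does its height stay one number when the kind of energy, the level or the medium changes?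

A: Take one convention to start. Barriers are counted from the minimum at the reactant end of the path; unless something else is named they are given in electronic energy, in the gas phase, at ωB97M-V/def2-TZVP//B3LYP-D3(BJ)/def2-SVP. The climb comes out as a barrier of 52.2 kcal/mol in electronic energy above the minimum at the reactant end of the path at ωB97M-V/def2-TZVP//B3LYP-D3(BJ)/def2-SVP in the gas phase.

B: Now zero-point energy?

A: With it, the step shows a barrier of 48.4 kcal/mol in electronic energy with zero-point energy above the minimum at the reactant end of the path at ωB97M-V/def2-TZVP//B3LYP-D3(BJ)/def2-SVP in the gas phase.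

B: Enthalpy?

A: Here the step has a barrier of 49.1 kcal/mol in enthalpy above the minimum at the reactant end of the path at ωB97M-V/def2-TZVP//B3LYP-D3(BJ)/def2-SVP in the gas phase.

B: And free energy?

A: The harmonic treatment gives a barrier of 47.4 kcal/mol in free energy (harmonic, 1 atm) above the minimum at the reactant end of the path at ωB97M-V/def2-TZVP//B3LYP-D3(BJ)/def2-SVP in the gas phase. With the low modes treated after Grimme, the step has a barrier of 47.6 kcal/mol in free energy (low modes after Grimme, 1 atm) above the minimum at the reactant end of the path at ωB97M-V/def2-TZVP//B3LYP-D3(BJ)/def2-SVP in the gas phase.

B: What does the standard state add?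

A: The standard state of a free energy is the reference concentration at which every dissolved species is taken to stand, a fixed molarity. On the molar standard state, the harmonic treatment gives a barrier of 47.4 kcal/mol in free energy (harmonic, 1 M) above the minimum at the reactant end of the path at ωB97M-V/def2-TZVP//B3LYP-D3(BJ)/def2-SVP in the gas phase, and the Grimme treatment gives a barrier of 47.6 kcal/mol in free energy (low modes after Grimme, 1 M) above the minimum at the reactant end of the path at ωB97M-V/def2-TZVP//B3LYP-D3(BJ)/def2-SVP in the gas phase.

B: Same geometries, other levels?

A: Keeping the structures of the saddle point and of the minima on both sides as B3LYP-D3(BJ)/def2-SVP gave them, the barrier in electronic energy above the minimum at the reactant end of the path in the gas phase is 44.2 kcal/mol at B3LYP-D3(BJ)/def2-SVP, 52.8 kcal/mol at M06-2X/6-31G(d), 51.9 kcal/mol at ωB97X-D/6-311+G(d,p), 52.4 kcal/mol at ωB97X-D/def2-TZVP and 52.2 kcal/mol at ωB97M-V/def2-TZVP.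

B: And each against the level of the geometry itself?

A: Going from B3LYP-D3(BJ)/def2-SVP to M06-2X/6-31G(d)//B3LYP-D3(BJ)/def2-SVP, in electronic energy in the gas phase, raises the barrier, counted from the minimum at the reactant end of the path, by 8.6 kcal/mol. Going from B3LYP-D3(BJ)/def2-SVP to ωB97X-D/6-311+G(d,p)//B3LYP-D3(BJ)/def2-SVP, in electronic energy in the gas phase, raises the barrier, counted from the minimum at the reactant end of the path, by 7.7 kcal/mol. Going from B3LYP-D3(BJ)/def2-SVP to ωB97X-D/def2-TZVP//B3LYP-D3(BJ)/def2-SVP, in electronic energy in the gas phase, raises the barrier, counted from the minimum at the reactant end of the path, by 8.2 kcal/mol.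

B: What about continuum solvent?

A: Going from the gas phase to a conductor-like polarizable continuum model of toluene at B3LYP-D3(BJ)/def2-SVP, in electronic energy, raises the barrier, counted from the minimum at the reactant end of the path, by 1.9 kcal/mol, and going from the gas phase to the SMD (solvation model based on density) continuum model of toluene at B3LYP-D3(BJ)/def2-SVP, in electronic energy, raises the barrier, counted from the minimum at the reactant end of the path, by 2.9 kcal/mol. Then going from the gas phase to a conductor-like polarizable continuum model of acetonitrile at B3LYP-D3(BJ)/def2-SVP, in electronic energy, raises the barrier, counted from the minimum at the reactant end of the path, by 3.4 kcal/mol, and going from the gas phase to the SMD (solvation model based on density) continuum model of acetonitrile at B3LYP-D3(BJ)/def2-SVP, in electronic energy, raises the barrier, counted from the minimum at the reactant end of the path, by 4.6 kcal/mol.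

B: Where does the step lead?

A: The step has a 27.7 kcal/mol reaction energy in electronic energy between the minima at the two ends of the path at ωB97M-V/def2-TZVP//B3LYP-D3(BJ)/def2-SVP in the gas phase. It also has a 25.2 kcal/mol reaction energy in electronic energy between the minima at the two ends of the path at B3LYP-D3(BJ)/def2-SVP in the gas phase.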